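Which of the two orientations of `COCC#[N+][S-]` across `C#CC(F)(F)F` has the lower barrier on the way to a five-membered ring?

Read the structures first. In `COC[C:8]#[N+:5][S-:2]` the methoxymethyl group sits on C8, C8 is triply bonded to N5, and N5 carries S2 at the end of the chain; N5 bears a formal positive charge and S2 a formal negative one. In `FC(F)(F)[C:3]#[CH:1]` the trifluoromethyl group sits on C3 and C1 carries a hydrogen, with a triple bond between the two carbons. C8 and S2 are the two ends that must reach the alkyne, and C1 and C3 are the two carbons on offer, which allows two pairings.

On the substituted carbon at sulfur path, `COC[C:8]#[N+:5][S-:2].FC(F)(F)[C:3]#[CH:1]>>COC[c:8]1[n:5][s:2][c:3](C(F)(F)F)[cH:1]1`, the new bonds are C8-C1 and S2-C3, and the product is `COC[c:8]1[cH:1][c:3](C(F)(F)F)[s:2][n:5]1`. There the carbon with the methoxymethyl group meets the carbon with the hydrogen, and S2 meets the carbon with the trifluoromethyl group. On the substituted carbon at carbon path, `COC[C:8]#[N+:5][S-:2].FC(F)(F)[C:3]#[CH:1]>>COC[c:8]1[n:5][s:2][cH:1][c:3]1C(F)(F)F`, the new bonds are C8-C3 and S2-C1, and the product is `COC[c:8]1[n:5][s:2][cH:1][c:3]1C(F)(F)F`. Here C8 meets the carbon with the trifluoromethyl group, and S2 meets the carbon with the hydrogen.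

The forecaster reasoned that orbital matching alone would put S2 on C1 and C8 on C3. It argued that the bond to sulfur would form long and would tolerate a substituted partner. It thought that the bond from C8 would form short and would feel a neighbouring trifluoromethyl group sharply. The forecaster judged that the trifluoromethyl group would bias the orbitals only weakly. The forecaster expected that the substituted carbon at sulfur path would have the lower barrier.

The level is ωB97M-V/def2-TZVP//B3LYP-D3(BJ)/def2-SVP in the gas phase and the energies are given in electronic energy, unless something else is named; a barrier is counted from the separated molecules. Now the two barriers. The blind forecast that the substituted carbon at sulfur path would have the lower barrier does not hold: the barrier in electronic energy above the separated molecules at ωB97M-V/def2-TZVP//B3LYP-D3(BJ)/def2-SVP in the gas phase on the substituted carbon at sulfur path, 5.4 kcal/mol, and that on the substituted carbon at carbon path, 5.1 kcal/mol, are about the same.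

The two saddle points can now be followed bond by bond. Charges are IAO charges and bond orders are Wiberg bond orders in the IAO basis, at B3LYP-D3(BJ)/def2-SVP. Take the substituted carbon at sulfur path: C8-C1 stands at 17% of its change in bond order at the transition state of the substituted carbon at sulfur path, and S2-C3 stands at 16% of its change in bond order. C8-C1 and S2-C3 are about equally far along at the transition state of the substituted carbon at sulfur path. The substituted carbon at carbon path comes next: C8-C3 stands at 16% of its change in bond order at the transition state of the substituted carbon at carbon path, and S2-C1 stands at 19% of its change in bond order. S2-C1 and C8-C3 are about equally far along at the transition state of the substituted carbon at carbon path. For the position along the path, the transition state is early in both paths.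

With the two barriers side by side, the barrier in electronic energy above the separated molecules at ωB97M-V/def2-TZVP//B3LYP-D3(BJ)/def2-SVP in the gas phase of the substituted carbon at carbon path and that of the substituted carbon at sulfur path lie 0.3 kcal/mol apart, which counts as about the same. The substituted carbon at carbon path and the substituted carbon at sulfur path lie too close to name a winner.

The charges on the atoms of the dipole are the next question. The two paths are about the same in the charge on C8 and the charge on S2, all at the transition state. The alkyne carbons come after them. One optimised structure shows C1 with a charge of -0.19 e at the transition state of the substituted carbon at sulfur path and C3 with a charge of -0.10 e. The other shows C1 with a charge of -0.14 e at the transition state of the substituted carbon at carbon path and C3 with a charge of -0.15 e.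

The method of the geometries gives its own pair of barriers. The barrier in electronic energy above the separated molecules at B3LYP-D3(BJ)/def2-SVP in the gas phase on the substituted carbon at sulfur path, 1.0 kcal/mol, and that on the substituted carbon at carbon path, 0.4 kcal/mol, are about the same. The two products close the comparison. The reaction energy in electronic energy between the separate, relaxed molecules of the two sides at ωB97M-V/def2-TZVP//B3LYP-D3(BJ)/def2-SVP in the gas phase on the substituted carbon at carbon path, -95.0 kcal/mol, is lower than that on the substituted carbon at sulfur path, -93.0 kcal/mol.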